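`C[CH:7]=[N+:2]=[N-:5].COC[C:3]1=[CH:1]CCC1`

Five atoms form the ring in which the bonds change: C7, N2 and N5 from one partner, C1 and C3 from the other. Here is the reaction as drawn: `C[CH:7]=[N+:2]=[N-:5].COC[C:3]1=[CH:1]CCC1>>COC[C@@:3]12CCC[C@@H:1]1[C@H:7](C)[N:2]=[N:5]2`. The step drawn here, read from left to right, is a 1,3-dipolar cycloaddition of a diazo compound to an alkene.

Read the left side atom by atom. C7 carries a methyl group and one hydrogen, and it is double-bonded to N2, the central nitrogen with the formal plus charge. N5 is the end nitrogen, with the formal minus charge. In the other partner, C1 and C3 share the double bond of a five-membered carbon ring. C1 carries one hydrogen, and C3 carries the methoxymethyl group.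

Now the right side. C7 is joined to C1 and N5 is joined to C3, so a new five-membered ring stands fused to the old one along C1-C3, with a double bond between the two nitrogens. Two bonds form, C7-C1 and N5-C3. C7-N2 drops to a single bond, and C1-C3 drops to a single bond. That much I can read from the drawing. The heights and distances along the way have to come from the calculation.

Here the level is B3LYP-D3(BJ)/def2-SVP in the gas phase, energies are told in electronic energy and a barrier is measured from the complex of the two partners, save where something else is named. Bond orders are Wiberg bond orders in the IAO basis.

Watch the two pairs of atoms, C7 with C1 and N5 with C3: at 4% of the stretch of the path in which the bonds change, the electronic energy at B3LYP-D3(BJ)/def2-SVP in the gas phase is 8.4 kcal/mol above the complex of the two partners, with C7-C1 at 2.67 Å (bond order 0.07), N5-C3 at 2.59 Å (0.06).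

Where does the transition state lie? 36% of the stretch of the path in which the bonds change lies before the transition state. What do C7-C1 and N5-C3 look like there? At 36% of the stretch of the path in which the bonds change, the electronic energy at B3LYP-D3(BJ)/def2-SVP in the gas phase is 15.4 kcal/mol above the complex of the two partners, with C7-C1 at 2.29 Å (bond order 0.33), N5-C3 at 2.29 Å (0.27).

How high is that transition state? The calculation gives a 15.4 kcal/mol barrier in electronic energy above the complex of the two partners at B3LYP-D3(BJ)/def2-SVP in the gas phase. Beside it stands an 18.0 kcal/mol barrier in electronic energy above the complex of the two partners at ωB97M-V/def2-TZVP//B3LYP-D3(BJ)/def2-SVP in the gas phase.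

Is this transition state early or late? Early or late is judged here by the bond orders: on average the two forming bonds have come 31% of their way at the transition state (early under 40%, late over 60%), which makes it early; the place on the way, in per cent of the stretch, is a second measure. The path has a single stage.

Then C7-C1 and N5-C3 again: at 77% of the stretch of the path in which the bonds change, the electronic energy at B3LYP-D3(BJ)/def2-SVP in the gas phase is 7.3 kcal/mol below the complex of the two partners, with C7-C1 at 1.78 Å (bond order 0.86), N5-C3 at 1.91 Å (0.70). At 77% of that stretch the path is not yet at its end: the energy there lies 23.6 kcal/mol above the minimum at the product end of the path. The step comes out with a reaction energy that comes to -30.9 kcal/mol in electronic energy between the minima at the two ends of the path at B3LYP-D3(BJ)/def2-SVP in the gas phase.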